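`FC(F)[S@@:9]([S:1][CH3:3])=[O:6]`

Five atoms make up the ring in which the bonds change, S9, S1, C3, H3 and O6, in the step `FC(F)[S@@:9]([S:1][CH3:3])=[O:6]>>[CH2:3]=[S:1].FC(F)[S:9][OH:6]`.

The step drawn here, read from left to right, is a syn elimination of a thiosulfinate over five centres, giving a thiocarbonyl compound and a sulfenic acid.

What goes in? One molecule, the thiosulfinate `[CH3:3][S:1][S@@:9](=[O:6])C(F)F`. S1-S9 joins its two sulfur atoms. O6 is double-bonded to S9, and H3 sits on the methyl carbon C3, which is bonded to S1.

What comes out? Two molecules: the thiocarbonyl compound `[CH2:3]=[S:1]`, which holds C3 and S1, and the sulfenic acid `[OH:6][S:9]C(F)F`, which holds S9, O6 and H3.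

Which bonds are new, and which are gone? H3-O6 forms, as a new bond between the hydrogen and the oxygen. H3-C3 breaks, and S1-S9 breaks. C3-S1 rises to a double bond, and S9-O6 drops to a single bond.

What else sits at the reacting atoms? S9 carries the difluoromethyl group and is drawn as a stereocentre in the reactant. C3 carries two further hydrogens.

The level is B3LYP-D3(BJ)/def2-SVP in the gas phase, for geometries and harmonic frequencies too; in this class one molecule becomes two; each reaction energy is the difference between the separate, relaxed molecules of the two sides: what the product side has, less what the reactant side has.

The electronic reaction energy of this step, 17.4 kcal/mol, becomes 14.8 kcal/mol with zero-point energy: the correction amounts to -2.6 kcal/mol.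

The correction is a change in zero-point energy, the energy that every vibration keeps even at absolute zero: one molecule ends as two, so some vibrations have turned into free motion, and the product side holds less zero-point energy.

For the 8,144 computed steps of whatever class in which one molecule becomes two, the largest with 24 non-hydrogen atoms, the median of the corrections is -3.8 kcal/mol and four in five fall between -5.0 kcal/mol and -2.4 kcal/mol; for a step whose class is not counted, that gives: electronic reaction energy less 3.8 kcal/mol, margin 1.4 kcal/mol.

Counting this class alone, 83 steps give a median correction of -2.5 kcal/mol, four in five between -2.8 kcal/mol and -2.0 kcal/mol; this step's own correction lies inside that range.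

For a further step of the class: take 2.5 kcal/mol off its electronic reaction energy to obtain the one with zero-point energy; margin 0.5 kcal/mol, as far as that range reaches from the median; what the margin covers is the correction's spread, not the error of a reaction energy.

Here the rule by the count of molecules yields 13.6 kcal/mol and the calculation 14.8 kcal/mol: a gap of 1.2 kcal/mol, inside that rule's margin of 1.4 kcal/mol.

By the class's rule the estimate is 17.4 kcal/mol less 2.5 kcal/mol, or 14.9 kcal/mol: a gap of 0.1 kcal/mol to the computed 14.8 kcal/mol, inside that rule's margin of 0.5 kcal/mol; on this step the class's rule is the closer of the two.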